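In `O=c1o[cH:5][cH:1][cH:4][cH:3]1.C[C:2](c1ccc(F)cc1)=[CH2:6]>>C[C@@:2]1(c2ccc(F)cc2)[C@H:3]2C(=O)O[C@H:5]([CH:1]=[CH:4]2)[CH2:6]1`, two bonds have to form, C3-C2 and C5-C6, and each deserves checking against the drawing. C3 is the ring carbon next to the carbonyl carbon, and C5 is the ring carbon next to the ring oxygen. C2 carries the methyl and fluorophenyl groups, and C6 is the methylene end. What gives way is double-bond character: C2-C6 drops to a single bond, C3-C4 and C1-C5 drop to single bonds, and C4-C1 rises to a double bond. The step drawn here, read from left to right, is a Diels-Alder reaction of a 2-pyrone with an alkene.

The saddle point and the minima on both sides were optimised at B3LYP-D3(BJ)/def2-SVP, and every other level is a single point on those geometries. A barrier is always a barrier at some level, so what has to be known? How high is it at the geometry's own level, what do the other levels give for this saddle point, and how many kcal/mol separate their numbers?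

For all that follows, unless something else is named, an energy here is an electronic energy at B3LYP-D3(BJ)/def2-SVP in the gas phase, and a barrier is counted from the separated molecules. At the geometry's own level, the calculation arrives at a barrier in electronic energy above the separated molecules at B3LYP-D3(BJ)/def2-SVP in the gas phase that comes to 13.6 kcal/mol. What does the next level give? The single points yield a barrier in electronic energy above the separated molecules at B3LYP/6-31G(d)//B3LYP-D3(BJ)/def2-SVP in the gas phase that comes to 25.8 kcal/mol. And a third level? Here the calculation has a barrier in electronic energy above the separated molecules at ωB97X-D/6-311+G(d,p)//B3LYP-D3(BJ)/def2-SVP in the gas phase that comes to 18.8 kcal/mol.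

Now the two ends of the step: what lies between the separated reactants and the product? The geometry's own level returns a -20.9 kcal/mol reaction energy in electronic energy between the separate, relaxed molecules of the two sides at B3LYP-D3(BJ)/def2-SVP in the gas phase. The next single points return a -9.4 kcal/mol reaction energy in electronic energy between the separate, relaxed molecules of the two sides at B3LYP/6-31G(d)//B3LYP-D3(BJ)/def2-SVP in the gas phase. The third level gives a -26.1 kcal/mol reaction energy in electronic energy between the separate, relaxed molecules of the two sides at ωB97X-D/6-311+G(d,p)//B3LYP-D3(BJ)/def2-SVP in the gas phase.

What remains is the size of each shift in the barrier, counted against the level of the geometry. In electronic energy in the gas phase, the change from B3LYP-D3(BJ)/def2-SVP to B3LYP/6-31G(d)//B3LYP-D3(BJ)/def2-SVP raises the barrier, counted from the separated molecules, by 12.2 kcal/mol. For the third level, in electronic energy in the gas phase, the change from B3LYP-D3(BJ)/def2-SVP to ωB97X-D/6-311+G(d,p)//B3LYP-D3(BJ)/def2-SVP raises the barrier, counted from the separated molecules, by 5.2 kcal/mol.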